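The question is how high the barrier of the step `c1c(c(C(=O)C(C)=C)ccc1O[C@@H]([C:1](=O)[O-:7])C)Br.[CH3:8][Br:6]>>C(=O)(c1ccc(cc1Br)O[C@@H]([C:1](=O)[O:7][CH3:8])C)C(=C)C.[Br-:6]` is, and which of the numbers quoted for it answers that.

On the left, O7 carries the negative charge and sits on C1, which also bears a second oxygen and the carbon that holds a methyl group and the ether oxygen of the aryl ring. C8 is a methyl carbon, bonded to three hydrogens and to Br6. The ring, with its bromine and its ketone, lies beyond the ether oxygen, and every drawn change stands at O7, C8 and Br6. As drawn, the step is a halide displacement at carbon by a carboxylate. O7-C8 forms and C8-Br6 breaks. On the right stand a neutral methyl ester and a bromide ion.

Three questions are open. How high does the saddle point lie? How does that height change with the kind of energy? And from which zero is it counted?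

For the height, the scale is gas-phase electronic energy, from the separated molecules, except where stated. The geometries and energies stem from the neural network potential OrbMol v2. In the calculation the step has a barrier that comes to 3.5 kcal/mol in electronic energy above the isolated molecules. The path began from a single initial conformer.

The next kind of energy here is free energy, with low modes treated after Grimme. That treatment scores each vibration between an oscillator and a free rotor, the softer the vibration the closer to the rotor. What does this change of kind do to the number? The barrier counted from the separated molecules goes up by 12.1 kcal/mol when free energy (low modes treated after Grimme, 298 K, 1 atm) takes the place of electronic energy. The step now faces a barrier that comes to 15.6 kcal/mol in free energy above the isolated molecules.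

The separated molecules are one zero for these two partners; the pair held together as one minimum is another. How far apart do the two lie? The electronic barrier is 11.0 kcal/mol higher from the two partners' complex than from the isolated molecules. The same saddle point has a barrier that comes to 14.5 kcal/mol in electronic energy above the complex of the two partners. In free energy it has a barrier that comes to 15.9 kcal/mol in free energy above the partners' complex. The potential aims to copy ωB97M-V/def2-TZVPD.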